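The bond to be made in `CO[C:8](=[O:4])[CH-:1][N+:9]#[C:5]c1ccccc1F>>CO[c:8]1[o:4][c:5](-c2ccccc2F)[n:9][cH:1]1` is C5-O4, and as drawn no bond breaks. C8-O4 drops to a single bond, C1-C8 rises to a double bond, and C5-N9 drops to a double bond.

The reactant carries a formal negative charge on C1 and a formal positive charge on N9. C8 bears the methoxy group and C5 bears the fluorophenyl ring. The ring of the product has five atoms.

The step drawn here, read from left to right, is a ring closure of a C-acyl nitrile ylide to an oxazole.

How high is the saddle point of this closure, and how far does that figure move when the kind of energy, the level or the medium is exchanged?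

For a starting value, here the level is ωB97M-V/def2-TZVP//B3LYP-D3(BJ)/def2-SVP in the gas phase, energies are told in electronic energy and a barrier is measured from the reactant at its lowest located minimum, save where something else is named. The closure faces a 6.3 kcal/mol barrier in electronic energy above the reactant at its lowest located minimum at ωB97M-V/def2-TZVP//B3LYP-D3(BJ)/def2-SVP in the gas phase.

Does that figure stay put once the vibrations are counted? With zero-point energy the step shows a 6.0 kcal/mol barrier in electronic energy with zero-point energy above the reactant at its lowest located minimum at ωB97M-V/def2-TZVP//B3LYP-D3(BJ)/def2-SVP in the gas phase. In enthalpy the calculation places it at a 5.4 kcal/mol barrier in enthalpy above the reactant at its lowest located minimum at ωB97M-V/def2-TZVP//B3LYP-D3(BJ)/def2-SVP in the gas phase. Free energy brings a 7.0 kcal/mol barrier in free energy (harmonic, 1 atm) above the reactant at its lowest located minimum at ωB97M-V/def2-TZVP//B3LYP-D3(BJ)/def2-SVP in the gas phase, and the other standard state brings a 7.0 kcal/mol barrier in free energy (harmonic, 1 M) above the reactant at its lowest located minimum at ωB97M-V/def2-TZVP//B3LYP-D3(BJ)/def2-SVP in the gas phase.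

What becomes of the free energy when the soft vibrations are handled another way? The treatment of low modes after Grimme places the entropy of each vibration between that of a harmonic oscillator and that of a free rotor, the softer vibration standing closer to the rotor, while zero-point energy and enthalpy stay harmonic. With that treatment the step shows a 6.6 kcal/mol barrier in free energy (low modes after Grimme, 1 atm) above the reactant at its lowest located minimum at ωB97M-V/def2-TZVP//B3LYP-D3(BJ)/def2-SVP in the gas phase. Its counterpart at the other standard state is a 6.6 kcal/mol barrier in free energy (low modes after Grimme, 1 M) above the reactant at its lowest located minimum at ωB97M-V/def2-TZVP//B3LYP-D3(BJ)/def2-SVP in the gas phase.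

What happens when the geometries stay and the level is exchanged? The barrier in electronic energy above the reactant at its lowest located minimum in the gas phase, always with the saddle point and the minima on both sides as optimised at B3LYP-D3(BJ)/def2-SVP, comes to 6.9 kcal/mol at B3LYP-D3(BJ)/def2-SVP, 7.3 kcal/mol at B3LYP/6-31G(d), 6.3 kcal/mol at B3LYP-D3(BJ)/6-31G(d), 7.7 kcal/mol at ωB97X-D/def2-SVP and 6.3 kcal/mol at ωB97M-V/def2-TZVP.

How does each of these compare with the level that made the geometries? Taken in turn, from B3LYP-D3(BJ)/def2-SVP to B3LYP/6-31G(d)//B3LYP-D3(BJ)/def2-SVP the barrier, counted from the reactant at its lowest located minimum, moves by 0.4 kcal/mol: the two values count as about the same; both barriers are in electronic energy in the gas phase. Next, from B3LYP-D3(BJ)/def2-SVP to B3LYP-D3(BJ)/6-31G(d)//B3LYP-D3(BJ)/def2-SVP the barrier, counted from the reactant at its lowest located minimum, moves by 0.6 kcal/mol: the two values count as about the same; both barriers are in electronic energy in the gas phase. Then, from B3LYP-D3(BJ)/def2-SVP to ωB97X-D/def2-SVP//B3LYP-D3(BJ)/def2-SVP the barrier, counted from the reactant at its lowest located minimum, moves by 0.8 kcal/mol: the two values count as about the same; both barriers are in electronic energy in the gas phase.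

Does a continuum around the structures shift the barrier? Two models of one solvent open the series: going from the gas phase to a conductor-like polarizable continuum model of acetonitrile at B3LYP-D3(BJ)/def2-SVP, in electronic energy, raises the barrier, counted from the reactant at its lowest located minimum, by 1.8 kcal/mol, and going from the gas phase to the SMD (solvation model based on density) continuum model of acetonitrile at B3LYP-D3(BJ)/def2-SVP, in electronic energy, raises the barrier, counted from the reactant at its lowest located minimum, by 1.9 kcal/mol. A second solvent completes it, where going from the gas phase to the SMD (solvation model based on density) continuum model of toluene at B3LYP-D3(BJ)/def2-SVP, in electronic energy, raises the barrier, counted from the reactant at its lowest located minimum, by 1.4 kcal/mol.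

Where does the step lead? The closure has a reaction energy that comes to -20.5 kcal/mol in electronic energy between the minima at the two ends of the path at B3LYP-D3(BJ)/def2-SVP in the gas phase. The step ends with a reaction energy that comes to -27.2 kcal/mol in electronic energy between the minima at the two ends of the path at ωB97M-V/def2-TZVP//B3LYP-D3(BJ)/def2-SVP in the gas phase.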